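Look at the reaction as drawn before anything else: `C1C[C:7](=[CH2:3])[C:6]1=[CH2:2].Fc1cccc([CH:5]=[O:1])c1>>Fc1cccc([C@@H:5]2[CH2:2][C:6]3=[C:7](CC3)[CH2:3][O:1]2)c1`. What sits on the reacting atoms? C2 and C3 are methylene ends, and each hangs on a carbon of the four-membered ring, C6 and C7, which are bonded to each other. In the partner, C5 is the aldehyde carbon: it carries one hydrogen, the doubly bonded O1 and a benzene ring with a fluorine in the meta position.

Which bonds must change? C2-C5 forms and C3-O1 forms. C2-C6 drops to a single bond, C7-C3 drops to a single bond, and C5-O1 drops to a single bond. C6-C7 rises to a double bond.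

As drawn, from left to right, this step is a hetero-Diels-Alder reaction of a diene with a heterodienophile.

The saddle point and the minima on both sides were optimised at B3LYP-D3(BJ)/def2-SVP, and every other level you meet today is a single point on those structures. At the saddle point the reacting atoms form a ring of six atoms, and the shape is exo. So what is open? How high is the barrier, what is the reaction energy, and how far do these numbers differ from level to level?

Begin with the level of the optimisation. Unless something else is named, an energy here is an electronic energy at B3LYP-D3(BJ)/def2-SVP in the gas phase and a barrier is counted from the separated molecules. The calculation gives a 21.5 kcal/mol barrier above the separated molecules, in electronic energy at B3LYP-D3(BJ)/def2-SVP in the gas phase. For the whole step, you have a reaction energy of -18.2 kcal/mol between the separate, relaxed molecules of the two sides, in electronic energy at B3LYP-D3(BJ)/def2-SVP in the gas phase.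

Now keep the name of the method and change the basis set. What does B3LYP-D3(BJ)/def2-TZVP say? The saddle point stands at a 25.0 kcal/mol barrier above the separated molecules, in electronic energy at B3LYP-D3(BJ)/def2-TZVP//B3LYP-D3(BJ)/def2-SVP in the gas phase. The two ends of the step are separated by a reaction energy of -11.9 kcal/mol between the separate, relaxed molecules of the two sides, in electronic energy at B3LYP-D3(BJ)/def2-TZVP//B3LYP-D3(BJ)/def2-SVP in the gas phase. Going from B3LYP-D3(BJ)/def2-SVP to B3LYP-D3(BJ)/def2-TZVP//B3LYP-D3(BJ)/def2-SVP, in electronic energy in the gas phase, raises the barrier, counted from the separated molecules, by 3.5 kcal/mol.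

Next come two basis sets under one other name, and you take ωB97X-D/6-311+G(d,p) to begin with. This single point yields a 26.4 kcal/mol barrier above the separated molecules, in electronic energy at ωB97X-D/6-311+G(d,p)//B3LYP-D3(BJ)/def2-SVP in the gas phase. Beside it stands a reaction energy of -19.7 kcal/mol between the separate, relaxed molecules of the two sides, in electronic energy at ωB97X-D/6-311+G(d,p)//B3LYP-D3(BJ)/def2-SVP in the gas phase. Going from B3LYP-D3(BJ)/def2-SVP to ωB97X-D/6-311+G(d,p)//B3LYP-D3(BJ)/def2-SVP, in electronic energy in the gas phase, raises the barrier, counted from the separated molecules, by 4.9 kcal/mol.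

And with ωB97X-D/def2-TZVP? You read a 27.8 kcal/mol barrier above the separated molecules, in electronic energy at ωB97X-D/def2-TZVP//B3LYP-D3(BJ)/def2-SVP in the gas phase. The step as a whole carries a reaction energy of -18.9 kcal/mol between the separate, relaxed molecules of the two sides, in electronic energy at ωB97X-D/def2-TZVP//B3LYP-D3(BJ)/def2-SVP in the gas phase. Going from B3LYP-D3(BJ)/def2-SVP to ωB97X-D/def2-TZVP//B3LYP-D3(BJ)/def2-SVP, in electronic energy in the gas phase, raises the barrier, counted from the separated molecules, by 6.3 kcal/mol.

One level remains, M06-2X/def2-TZVP. Here the saddle point has a 25.7 kcal/mol barrier above the separated molecules, in electronic energy at M06-2X/def2-TZVP//B3LYP-D3(BJ)/def2-SVP in the gas phase. The step itself comes out with a reaction energy of -21.6 kcal/mol between the separate, relaxed molecules of the two sides, in electronic energy at M06-2X/def2-TZVP//B3LYP-D3(BJ)/def2-SVP in the gas phase. Going from B3LYP-D3(BJ)/def2-SVP to M06-2X/def2-TZVP//B3LYP-D3(BJ)/def2-SVP, in electronic energy in the gas phase, raises the barrier, counted from the separated molecules, by 4.2 kcal/mol.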